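On seeing the structures, the forecaster thought of a shift of a vinyl carbon from one atom to its neighbour. Let us draw what it saw. We start from `C/[CH:5]=[C:4](\[C:6](N)=C/O)[NH2:2]` and we end at `C[CH:5](/[C:6](N)=C\O)[C-:4]=[NH2+:2]`. In the reactant C6 is bonded to C4, and C4 carries the amino nitrogen N2 and a double bond to C5. In the product C6 sits on C5, and C4 is drawn with a negative formal charge beside a positively charged N2. So C6-C5 forms and C6-C4 breaks, and the three carbons C4, C5 and C6 make up a ring of three atoms at the saddle point.

The forecaster reasoned that the pair of the double bond would capture C6 at C5, and that the electrons of the old bond would stay on C4. It thought of the product as a carbene carrying an amino group. The forecaster judged that such a species should lie high in energy above the starting enamine. It reasoned that the barrier should exceed that energy gap, and that the migration itself would add a further cost on top. The forecaster held that the two amino groups would only moderate this height. On the geometry, the forecaster argued that the transition state should look like the product, since it expected the step to cost so much energy. It pictured a bridged arrangement, in which the new bond would already be fairly short and the old bond would be clearly stretched. The saddle point was expected to come late.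

Now we turn to the geometry of the saddle point. The calculation gives lengths of 1.87 Å for C6-C5 and 1.60 Å for C6-C4 at the transition state. For reference, the old bond starts as C6-C4 at 1.48 Å at the reactant end of the path, and the new one ends as C6-C5 at 1.52 Å at the product end of the path. How far have the two bonds gone? One convention is needed here: bond orders are Wiberg bond orders in the IAO basis and charges are IAO charges. The calculation gives C6-C5 with a bond order of 0.47 at the transition state and C6-C4 with a bond order of 0.76. On that scale, C6-C5 has covered 47% of the way to its product bond order, and C6-C4 has covered 26% of the way to its product bond order. The calculation also finds that on average the two forming and breaking bonds stand at 37% of their change in bond order. As for the sequence, along the path C6-C4 lags behind C6-C5, and the path runs in one stage. What happens to the charge on C4, the atom drawn as anionic in the product? The calculation gives C4 with a charge of 0.09 e at the reactant end of the path and then C4 with a charge of -0.17 e at the transition state.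

How high is the climb? Before we write an energy on the board: energies are given in electronic energy at B3LYP-D3(BJ)/def2-SVP in the gas phase, unless something else is named, and a barrier is counted from the minimum at the reactant end of the path. The calculation gives a barrier of 63.5 kcal/mol in electronic energy above the minimum at the reactant end of the path at B3LYP-D3(BJ)/def2-SVP in the gas phase. The other end of the path is reached with a reaction energy of 30.5 kcal/mol in electronic energy between the minima at the two ends of the path at B3LYP-D3(BJ)/def2-SVP in the gas phase.

We can now go through the guesses one at a time. On the height: the blind forecast of 62.0 kcal/mol for the barrier in electronic energy above the minimum at the reactant end of the path at B3LYP-D3(BJ)/def2-SVP in the gas phase came out 1.5 kcal/mol too low, which counts as a hit. On the new bond: the blind forecast of 1.85 Å for C6-C5 at the transition state came out 0.02 Å too short, which counts as a hit. On the old bond: the forecast of 2.05 Å for C6-C4 came out 0.45 Å too long. On the place of the saddle point along the path: the blind forecast that the transition state would be late does not hold: the saddle point is early.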